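Notes on this one, drawing first: `c1c(C(F)(F)F)cccc1Oc1c(cn(n1)C)C(NC[C:9]#[CH:8])=O.C(c1ccc(cc1)F)[N:7]=[N+:5]=[N-:6]>>c1c(cccc1C(F)(F)F)Oc1c(cn(C)n1)C(NC[c:9]1[n:7](Cc2ccc(cc2)F)[n:5][n:6][cH:8]1)=O`. On the left, the substrate has a terminal alkyne. C8 carries the hydrogen, and C9 carries the methylene that links it to the amide nitrogen. The amide sits on a methylated pyrazole ring, which also bears an aryl ether with a trifluoromethyl group. All of that appears unchanged on both sides of the arrow. In the fluorobenzyl azide, N7 carries the benzyl carbon, N5 is the central nitrogen and N6 is the terminal one. Two new bonds form, C8-N6 and C9-N7. The product holds a new five-membered ring with the benzyl group on N7, next to the side chain on C9.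

As drawn, the step is a cycloaddition of an azide to a terminal alkyne that gives the 1,5-triazole.

The forecaster was shown the structures, the changing bonds, the method and the questions, but no number. The forecaster reasoned that the main cost would be bending the azide and the alkyne out of their linear shapes. It expected that cost to be large because neither partner should be strongly activated. The forecaster judged that the amide should pull on the alkyne only weakly through the methylene spacer. It thought the fluorobenzyl group would leave the azide close to a simple alkyl azide. The barrier should then resemble that of a small alkyl azide adding to a simple alkyne. The forecaster argued that partners this large should attract each other in the gas phase through contact with the amide. It reasoned that much of this attraction would be lost at the transition state and that the barrier should therefore sit slightly above that reference. The forecaster reasoned that the benzyl group on N7 and the side chain on C9 would get in each other's way and hold C9-N7 back. It expected N6 to approach the bare C8 more closely, which would leave C8-N6 the shorter of the two.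

Now the calculation. Behind both geometries and energies stands a neural network potential, OrbMol v2. The potential imitates ωB97M-V with def2-TZVPD. A small network taught on related steps at the potential's target DFT level corrected geometries and energies alike. The scale is gas-phase electronic energy, from the partners' complex.

How high is it? The calculation puts this step at a barrier that comes to 21.7 kcal/mol. The blind guess of 22.0 kcal/mol for the barrier came out 0.3 kcal/mol too high. Across the whole step there is a -71.9 kcal/mol reaction energy from one end of the path to the other. One conformer and arrangement of the partners was followed, and a lower one is not ruled out.

Next, the bonds themselves. GFN2-xTB supplied both the charges and the Wiberg bond orders. The saddle point shows a bond order of 0.28 for C8-N6 in the transition state and a bond order of 0.23 for C9-N7. The bonds carried over from the reactants show a bond order of 2.59 for C8-C9, a bond order of 1.48 for N7-N5 and a bond order of 2.06 for N5-N6.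

Last, the lengths. As a yardstick, the product has C8-N6 at 1.36 Å at the end of the path and C9-N7 measuring 1.35 Å at the end of the path. The optimised saddle point has C8-N6 measuring 2.13 Å. The guess of 2.10 Å for C8-N6 lay 0.03 Å too short. Its partner bond comes out with C9-N7 at 2.16 Å in the transition state. The forecast of 2.24 Å for C9-N7 proved 0.08 Å too long.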